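Let us begin at the reactant end of the path, where every bond in your molecule stands as drawn. Here is the step, with the reacting atoms labelled: `CCC[C:5]#[N+:6][N-:3]/[C:9](C1CC1)=[N:4]/C>>CCC[c:5]1[n:6][n:3][c:9](C2CC2)[n:4]1C`. The step drawn here, read from left to right, is a ring closure of an N-imidoyl nitrile imine to a 4H-1,2,4-triazole.

Read the left-hand side with me. Follow the chain C5, N6, N3, C9, N4. C5 carries a propyl group and is drawn with a triple bond to N6. N6 bears a formal positive charge, and its neighbour N3 bears a formal negative charge. From N3 a single bond runs to C9. C9 carries the cyclopropyl group and is drawn with a double bond to N4, and N4 carries a methyl group. So C5 and N4 stand at the two ends of that chain: keep your eye on them.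

Now read the right-hand side. The product `CCC[c:5]1[n:6][n:3][c:9](C2CC2)[n:4]1C` is a five-membered ring. Count its ring atoms with me: two carbons and three nitrogens. The propyl group stays on C5, the cyclopropyl group on C9 and the methyl group on N4. One bond forms, C5-N4, and no bond breaks. Going round the ring you meet C5, N6, N3, C9 and N4, and N4 closes back onto C5.

Charges are IAO charges and bond orders are Wiberg bond orders in the IAO basis. On that measure N3-C9 goes up in bond order along the path, and C5-N6 and C9-N4 go down. For the energies, here the level is B3LYP-D3(BJ)/def2-SVP in the gas phase, energies are told in electronic energy and a barrier is measured from the minimum at the reactant end of the path, save where something else is named.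

Where does the transition state lie? 14% of the stretch of the path in which the bonds change lies before the transition state. Judged by how far the bond change has come at the transition state, 11% (under 40% early, over 60% late), the transition state is early; the per cent of the stretch says where it lies on the way, which is another measure.

Now look at the distance between C5 and N4. At 14% of the stretch of the path in which the bonds change, the electronic energy at B3LYP-D3(BJ)/def2-SVP in the gas phase is 5.5 kcal/mol above the minimum at the reactant end of the path, with C5-N4 at 2.50 Å (bond order 0.18).

How high is the barrier? The calculation arrives at a 5.5 kcal/mol barrier above the minimum at the reactant end of the path, in electronic energy at B3LYP-D3(BJ)/def2-SVP in the gas phase. Alongside it stands a 4.1 kcal/mol barrier above the minimum at the reactant end of the path, in electronic energy at ωB97M-V/def2-TZVP//B3LYP-D3(BJ)/def2-SVP in the gas phase. Along the path the bonds change in one stage.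

How far along the stretch does C5-N4 reach the middle of its change? C5-N4 has made half of its change by 56% of the stretch of the path in which the bonds change.

Stay with C5 and N4. At 97% of the stretch of the path in which the bonds change, the electronic energy at B3LYP-D3(BJ)/def2-SVP in the gas phase is 38.0 kcal/mol below the minimum at the reactant end of the path, with C5-N4 at 1.48 Å (bond order 1.11). From the point at 97% of that stretch the energy has 16.0 kcal/mol yet to fall to the minimum at the product end of the path. The calculation finds a reaction energy that comes to -54.0 kcal/mol between the minima at the two ends of the path, in electronic energy at B3LYP-D3(BJ)/def2-SVP in the gas phase. This step's reaction energy is better taken from ωB97M-V/def2-TZVP, which on the same geometries gives -61.8 kcal/mol.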